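Which barrier belongs to this step, `[H]/N=[CH:4]/[C:5](=[CH:6]\C(=C)C)[NH2:2]>>[H]/N=[CH:4]/[CH:6](C(=C)C)[C-:5]=[NH2+:2]`, in each of two kinds of calculation, and what do I allow for on a next step of its kind?

The bond C6-C4 has to be made, and the bond C5-C4 has to be broken. Its class: steps of two public data sets, computed anew, in which bonds between the same elements form, break and change their order in the same pattern.

Take the reactant along its chain. C4 is a carbon with one hydrogen, and it carries a double bond to an imine nitrogen that has one hydrogen of its own. C4 is singly bonded to C5. C5 has no hydrogen: its three neighbours are C4, the amino nitrogen N2 and C6, and its bond to C6 is drawn double. N2 carries two hydrogens. C6 carries one hydrogen and an isopropenyl group, which is a carbon bearing a methyl group and a double bond to a terminal methylene. The reactant is an open chain, uncharged as drawn, with three double bonds and two nitrogens.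

The group that moves is the imine unit: C4 with its hydrogen and its nitrogen stays whole, parts from C5 and attaches to the neighbouring carbon C6. C5-C6 drops to a single bond, and C5-N2 rises to a double bond. At the saddle point C4, C5 and C6 form a ring of three atoms, and C5-N2 lies outside it. Every hydrogen stays on the atom that bore it, and the isopropenyl group stays on C6.

In the product C6 bears four groups: its hydrogen, the isopropenyl group, the imine unit through C4, and C5. C5 has two neighbours, C6 and N2, and a formal negative charge. N2 carries a formal positive charge beside its two hydrogens.

Gas phase, electronic energies, barriers from the minimum at the reactant end of the path; the geometries come from B3LYP-D3(BJ)/def2-SVP. This step's barrier reads 61.2 kcal/mol at B3LYP/def2-SVP and 61.5 kcal/mol at B3LYP-D3(BJ)/def2-SVP, a move by +0.3 kcal/mol. For that change the class's median is -0.1 kcal/mol over 116 steps computed alike; eight of ten lie between -0.6 kcal/mol and +0.3 kcal/mol; this step lies at the upper edge of that span. A small median move, -0.1 kcal/mol: what counts on a next step of this class computed alike is the allowance, 0.5 kcal/mol around the barrier at B3LYP/def2-SVP with the median added: it held in eight of ten or more of these steps. For this step too the sum came within the allowance: 61.1 kcal/mol, 0.4 kcal/mol from its barrier at B3LYP-D3(BJ)/def2-SVP; without the median added the miss is 0.3 kcal/mol; this step is itself among the 116 steps counted.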